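The bonds to make and break, labelled in `CC1(C[C:7](C)=[O:3])C[CH2:8][C:2]1=O>>CC12C[C:7](C)([O:3][C:2]1=O)[CH2:8]C2`: C7-C8 and C2-O3 form, C8-C2 breaks, C7-O3 drops to a single bond. A carbon-carbon bond forms, a carbon-oxygen bond forms, a carbon-carbon bond breaks and a carbon-oxygen double bond becomes a single bond: this step and the other members of its class, steps that start from one molecule, taken from two public data sets and computed anew, share this pattern of bonds. Membership goes by the changing bonds and by which of them share an atom, not by what else the molecule bears; the largest member has 10 non-hydrogen atoms.

The reactant is a cyclobutanone with a second ketone group on a side chain. The four ring atoms are C2, the ketone carbon with its own doubly bonded oxygen; C8, a methylene; a second methylene, unlabelled; and a quaternary carbon bonded to C2. That quaternary carbon carries a methyl group and the side chain, in which a methylene links it to C7. C7 is the side-chain ketone carbon: it bears a methyl group and the doubly bonded O3. As drawn, C7 and C8 share no bond, and neither do C2 and O3; both pairs belong to the same molecule. At the saddle point C7, O3, C2 and C8 make up a ring of four atoms.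

With C8-C2 gone, the cyclobutanone ring is open. The product is a bicyclic lactone with seven ring atoms, and C7 and the quaternary carbon are its bridgeheads. The lactone ring has five atoms: C2, O3, C7, the side-chain methylene and the quaternary carbon. A new carbocycle, also of five atoms, holds C7, C8, the unlabelled ring methylene, the quaternary carbon and the side-chain methylene. C2 now bears O3 by a single bond, along with its carbonyl oxygen and the quaternary carbon. C7 now bears O3 and C8 as well as its methyl group and the side-chain methylene.

One level throughout, B3LYP-D3(BJ)/def2-SVP, gas phase, geometries and harmonic frequencies included; in this class one molecule passes through the saddle point; each barrier is taken from the minimum at the reactant end of the path. A barrier with zero-point energy is the electronic barrier plus the change in the energy that vibrations retain at absolute zero. -1.1 kcal/mol: that is the correction of this step, whose barrier is 66.1 kcal/mol in electronic energy and 65.0 kcal/mol with zero-point energy. -2.3 kcal/mol is the median correction over 118 of the class's steps, and -3.8 kcal/mol to -1.5 kcal/mol holds four in five of them; the step told here lies over that range. For a further step of the class: its electronic barrier less 2.3 kcal/mol, margin 1.5 kcal/mol: enough in at least four of five counted steps. Here: 63.8 kcal/mol with the median correction, 65.0 kcal/mol by the calculation: 1.2 kcal/mol apart, inside the margin; the margin is the longer of that range's two sides from the median, so a step beyond the end nearer the median can still lie inside it.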